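In `COc1cccc([C@@:6]2(C)[CH2:3][N:5](C)[C:4]2=O)c1>>COc1cccc([C:6](C)=[CH2:3])c1.C[N:5]=[C:4]=O` the bonds C6-C4 and C3-N5 have to break. The step drawn here, read from left to right, is a [2+2] cycloreversion of a beta-lactam to an alkene and an isocyanate.

What is the molecule on the left? It holds a four-membered ring of C6, C3, N5 and C4, with C4 as the carbonyl carbon of the beta-lactam. An aromatic ring hangs from C6, and a methoxy group stands meta to that attachment.

What stands on the right? There are two separate molecules in place of one. The first is the alkene, which keeps the aromatic ring and its methoxy group and has C6 and C3 as its two alkene carbons. The second is methyl isocyanate, a small chain in which C4 lies between N5 and the oxygen, with a double bond to each.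

Which bonds are gone, and which are new? C6-C4 is lost between the ring carbon bearing the aromatic group and the carbonyl carbon. C3-N5 is lost between the methylene carbon and the nitrogen. These two bonds lie opposite each other in the ring. The product side joins no new pair of atoms. C6-C3 rises to a double bond, and N5-C4 rises to a double bond.

What sits at the reacting atoms? C6 is a stereocentre as drawn, with a methyl group beside the aromatic ring; in the alkene it is a stereocentre no longer. C3 bears two hydrogens and becomes the methylene end of the alkene. N5 bears a methyl group, and C4 bears the carbonyl oxygen.

Both reaction energies are taken between the separate, relaxed molecules of the two sides, the reactant side's energy being taken off the product side's; everything here is at B3LYP-D3(BJ)/def2-SVP in the gas phase, the geometries and harmonic frequencies too; the class is one in which one molecule becomes two; each species counts as an ideal gas at 1 atm, 298.15 K; what is called the entropy term is minus the temperature times the change of entropy: plus where entropy is lost, minus where it is gained. A correction of -17.3 kcal/mol leads from this step's reaction energy of 17.8 kcal/mol in electronic energy to 0.5 kcal/mol in free energy. The entropy term alone comes to -14.7 kcal/mol: two molecules move and turn freely where one did, and what was vibration is now free motion; zero-point energy and thermal enthalpy make up the other -2.6 kcal/mol of the correction. Class aside, over 8,900 computed steps in which one molecule becomes two, none larger than 27 non-hydrogen atoms, the median correction is -15.2 kcal/mol, four in five from -17.1 kcal/mol to -13.4 kcal/mol; a step of an unknown class can go by the rule by the count of molecules: take 15.2 kcal/mol off its electronic reaction energy, with a margin of 1.9 kcal/mol. That margin comes from the steps counted, most of which lose a small molecule, and does not hold for every class: many steps that split a molecule take off about 18 kcal/mol. Counting this class alone, 46 steps give a median correction of -16.8 kcal/mol, four in five between -17.9 kcal/mol and -16.2 kcal/mol; this step lies inside that range. With the class known, take 16.8 kcal/mol off a further step's electronic reaction energy to get the one in free energy, with a margin of 1.1 kcal/mol (that range's widest reach from the median: at least four in five of the counted corrections are inside that margin); what the margin covers is the correction's spread, not the error of a reaction energy. Worked on this step, the rule by the count of molecules gives 2.6 kcal/mol; the calculation has 0.5 kcal/mol; the two lie 2.1 kcal/mol apart, outside the count's margin of 1.9 kcal/mol. With the class's median instead, 17.8 kcal/mol less 16.8 kcal/mol makes 1.0 kcal/mol, 0.5 kcal/mol away from the computed 0.5 kcal/mol, inside the class's margin of 1.1 kcal/mol; here the class's rule comes nearer.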